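`CC[C:7](C[CH2:9][OH:3])=[O:6]`

C7 is a ketone carbon with an ethyl group on it, C9 is the carbon of a primary alcohol, and one methylene links the two: `CC[C:7](C[CH2:9][OH:3])=[O:6]>>CC[CH:7](C[CH:9]=[O:3])[OH:6]`. A carbon-hydrogen bond forms, a hydrogen-oxygen bond forms, a carbon-hydrogen bond breaks, a hydrogen-oxygen bond breaks, a carbon-oxygen single bond becomes a double bond and a carbon-oxygen double bond becomes a single bond: this step and the other members of its class, steps that start from one molecule, taken from two public data sets and computed anew, share this pattern of bonds. Of a structure only the changing bonds, and which of them have an atom in common, decide on membership; 10 non-hydrogen atoms is the largest member's size. Note to self: the reactant `CC[C:7](=[O:6])C[CH2:9][OH:3]` is a hydroxy ketone, with the carbonyl and the hydroxyl group at opposite ends of a three-carbon stretch. C7 bears no hydrogen as drawn; its neighbours are the ethyl group, the linking methylene and O6. C9 bears two hydrogens, H9 among them, plus the linking methylene and O3, and O3 carries H3. Two hydrogens change partners here. H9 goes from C9 to C7: C9-H9 breaks and the new bond C7-H9 forms. H3 goes from O3 to O6: O3-H3 breaks and the new bond O6-H3 forms. In the same step C9-O3 rises to a double bond and C7-O6 drops to a single bond. At the saddle point the reacting atoms form a ring of six atoms: C7, H9, C9, O3, H3, O6. What comes out is the hydroxy aldehyde `CC[CH:7]([OH:6])C[CH:9]=[O:3]`, with C7 now a secondary alcohol carbon and C9 an aldehyde carbon. Electronic energies in the gas phase, barriers from the minimum at the reactant end of the path; both levels on geometries from B3LYP-D3(BJ)/def2-SVP. The barrier of this step: 59.0 kcal/mol at M06-2X/def2-TZVP; 58.8 kcal/mol at ωB97M-V/def2-TZVP; the move, -0.2 kcal/mol. In its class, 80 steps computed alike, the same change comes to -0.9 kcal/mol in the median and to between -1.5 kcal/mol and -0.3 kcal/mol in eight of ten: this step lies over the upper end of that span. What carries over to a next step computed alike is the barrier at M06-2X/def2-TZVP plus the class's median, with an allowance of 0.6 kcal/mol, as an estimate of the barrier at ωB97M-V/def2-TZVP: in the class itself that held for eight of ten or more of the steps. Left as it stands, this step's 59.0 kcal/mol at M06-2X/def2-TZVP lies 0.2 kcal/mol from its barrier at ωB97M-V/def2-TZVP; the sum with the median, 58.1 kcal/mol, is 0.7 kcal/mol off, outside the allowance; for this one step adding the median widens the miss. This step belongs to the 80 steps counted.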